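`[H]/[N:4]=[C:8](N)/[C:2](C)=[CH:5]\C.C[CH3:9]`

The ring to keep in view: at the saddle point the reacting atoms C5, C2, C8, N4, H9 and C9 form a ring of six atoms. Drawn out, the step is `[H]/[N:4]=[C:8](N)/[C:2](C)=[CH:5]\C.C[CH3:9]>>C[CH:5]([C:2](C)=[C:8](N)[NH2:4])[CH2:9]C`. In this step, as in every member of its class, a carbon-carbon bond forms, a hydrogen-nitrogen bond forms, a carbon-hydrogen bond breaks, a carbon-carbon single bond becomes a double bond, a carbon-carbon double bond becomes a single bond and a carbon-nitrogen double bond becomes a single bond; the members are steps that start from two molecules, all from a public data set and recomputed here. Membership goes by the changing bonds and by which of them share an atom, not by what else the molecules bear; the largest member has 9 non-hydrogen atoms.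

Now the two molecules, for my own reference. The first molecule, `[H]/[N:4]=[C:8](N)/[C:2](C)=[CH:5]\C`, is an open chain with the backbone N4, C8, C2, C5: a double bond between N4 and C8, a single bond between C8 and C2, and a double bond between C2 and C5. N4 carries one hydrogen. C8 carries an amino group, C2 carries a methyl group, and C5 carries one hydrogen and a methyl group. The second molecule, `C[CH3:9]`, is ethane. C9 is one of its two carbons, with a methyl group and three hydrogens, and H9 is one of those hydrogens.

Bond by bond: C9-H9 breaks. C5-C9 is the new bond that joins the two molecules, and N4-H9 is a new bond at the nitrogen. Along the backbone, C8-N4 drops to a single bond, C8-C2 rises to a double bond, and C5-C2 drops to a single bond.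

The product is `C[CH2:9][CH:5](C)[C:2](C)=[C:8](N)[NH2:4]`, a single molecule. C5 now bears an ethyl group, whose methylene carbon is C9, and N4 now bears two hydrogens, which gives C8 two amino groups.

Both barriers count from the separated molecules, at B3LYP-D3(BJ)/def2-SVP, with geometries and harmonic frequencies of that level, as ideal gases at 298.15 K and 1 atm each; in this class two molecules meet at the saddle point. From electronic to Gibbs free energy a barrier adds three changes: zero-point energy, thermal enthalpy, and entropy times minus the temperature. This step's barrier: 47.2 kcal/mol in electronic energy, 56.2 kcal/mol in free energy; the correction is +9.0 kcal/mol. Taken alone the entropy term amounts to +11.4 kcal/mol; joining two freely moving molecules into one unit at the saddle point trades translation and rotation for vibration. Over 48 counted steps of the class: a median correction of +10.1 kcal/mol, +8.0 kcal/mol to +11.2 kcal/mol for four in five; this step's correction lies inside that range. The rule to carry over: electronic barrier plus 10.1 kcal/mol gives the barrier in free energy, within 2.1 kcal/mol for at least four in five counted steps. Applied here the rule yields 57.3 kcal/mol, the calculation 56.2 kcal/mol; that leaves 1.1 kcal/mol, which is inside the margin. This step's electronic barrier is better taken from ωB97M-V/def2-TZVP, which on the same geometries gives 54.8 kcal/mol.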